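One bond has to be made and one has to be broken in `C[C:8](=O)[O:9]/[C:5](C)=[C:4](/[N+](=O)[O-])[C:7](C(F)(F)F)=[O:1]>>C[C:8](=O)[O:1]/[C:7](C(F)(F)F)=[C:4](/[N+](=O)[O-])[C:5](C)=[O:9]`: O1-C8 forms and O9-C8 breaks. Both bonds belong to C8, the carbonyl carbon of the acetyl group, which leaves O9 and ends on O1. In the reactant, O9 is the ester oxygen on C5, and C5 also carries a methyl group and a double bond to C4. C4 bears the nitro group and C7, and C7 carries the trifluoromethyl group and the ketone oxygen O1. As drawn, O9 and C7 stand on the same side of the double bond between C4 and C5. The acetyl group therefore has a partner within the same molecule, reached along the chain O9, C5, C4, C7, O1.

That chain takes up the other four changes. O1-C7 drops to a single bond, and C4-C5 drops to a single bond. C7-C4 rises to a double bond, and C5-O9 rises to a double bond. The product thus has a ketone at C5, with O9 as its oxygen and the methyl group beside it, while C7 bears the trifluoromethyl group and the new acetoxy group. In the product, O1 and C5 stand on the same side of the double bond between C7 and C4. The nitro group on C4 appears unchanged on both sides of the arrow. One end of the chain bears a methyl group and the other a trifluoromethyl group, so reactant and product are two different compounds and the transfer is no identity reaction. How high is the saddle point that joins these two structures?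

Each number in a solvent rests on single points at the gas-phase geometries, in electronic energy at B3LYP-D3(BJ)/def2-SVP, and is set against the gas phase; the barrier is counted from the minimum at the reactant end of the path; up to 0.5 kcal/mol counts as about the same. For the passage of the acetyl group from O9 to O1, the calculation gives a barrier of 11.8 kcal/mol in the gas phase. Acetonitrile lowers the barrier by 0.2 kcal/mol in the conductor-like model and lowers it by 0.7 kcal/mol in SMD: the first counts as about the same as in the gas phase. Toluene lowers the barrier by 0.1 kcal/mol in the conductor-like model and lowers it by 0.5 kcal/mol in SMD: both count as about the same as in the gas phase. Acetonitrile and toluene leave the barrier about where the other does, 0.1 kcal/mol apart, both in the conductor-like model. By charge is meant the IAO charge. The labelled atoms are, as drawn, O1, O9, C4, C5, C7 and C8, and the bonds that change at them are O1-C8, O9-C8, C7-C4, C5-O9, O1-C7 and C4-C5. At the transition state the labelled atoms bear 0.15 e more charge, signs aside, than at the reactant end of the path. Take 100 steps computed alike whose labelled atoms bear over 0.10 e more charge, signs aside, at the transition state: acetonitrile in the conductor-like model lowers the barrier in 64 of them, leaves it about the same in 21 and raises it in 15; this step is among the 21 with about the same barrier; in SMD acetonitrile lowers this step's barrier.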